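Start with the atoms that will react. In `C1C[C:8](=[CH2:9])[C:1]1=[CH2:5]` the two methylene ends are C5 and C9: C5 is doubly bonded to C1, and C9 is doubly bonded to C8. C1 and C8 are joined to each other and belong to a four-membered ring, whose other two members are plain methylene groups. Besides its ring carbon, each methylene end carries hydrogens alone.

In `N#Cc1cccc([CH:6]=[O:4])c1` the carbonyl carbon C6 bears one hydrogen and the aromatic ring, and O4 is the oxygen doubly bonded to it. The cyano group stands on the same aromatic ring, meta to C6.

What has to change? The reaction as drawn is `C1C[C:8](=[CH2:9])[C:1]1=[CH2:5].N#Cc1cccc([CH:6]=[O:4])c1>>N#Cc1cccc([C@H:6]2[CH2:5][C:1]3=[C:8](CC3)[CH2:9][O:4]2)c1`. Two bonds form, C5-C6 and C9-O4, and they close a six-membered ring that holds O4. C1-C8 rises to a double bond. C5-C1 drops to a single bond, C8-C9 drops to a single bond, and C6-O4 drops to a single bond.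

Where, then, is the fork? Both paths make these same bonds, and they go by the names exo and endo. The exo path is drawn ending in `N#Cc1cccc([C@H:6]2[CH2:5][C:1]3=[C:8](CC3)[CH2:9][O:4]2)c1` and the endo path in `N#Cc1cccc([C@@H:6]2[CH2:5][C:1]3=[C:8](CC3)[CH2:9][O:4]2)c1`, but the two drawings are mirror images and the hand at the stereocentre C6 is arbitrary: each path gives both enantiomers.

What should the structures lead one to expect? The forecaster reasoned that the aryl ring on C6 was the one substituent to tell the two paths apart. The forecaster thought that the cyano group would act on endo and exo alike. It expected a weak attraction between the aryl ring and the diene on the endo path, and it expected a mild repulsion between them as well. The forecaster judged that the two effects would be small and would largely cancel. The forecaster expected that the two barriers would be about the same, with a small gap.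

What follows is electronic energy at ωB97M-V/def2-TZVP on geometries from B3LYP-D3(BJ)/def2-SVP in the gas phase, with each barrier counted from the separated molecules, wherever nothing else is named. The blind forecast that the two barriers would come out about the same does not hold: the barrier in electronic energy above the separated molecules at ωB97M-V/def2-TZVP//B3LYP-D3(BJ)/def2-SVP in the gas phase on the exo path, 25.5 kcal/mol, is higher than that on the endo path, 22.6 kcal/mol. On the size of the gap, the blind forecast of 0.6 kcal/mol for the gap between the two barriers in electronic energy above the separated molecules at ωB97M-V/def2-TZVP//B3LYP-D3(BJ)/def2-SVP in the gas phase came out 2.3 kcal/mol too small.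

How does each path reach its transition state? The reacting atoms form a ring of six atoms on each path. The bond orders are of Wiberg's kind, in the IAO basis, at B3LYP-D3(BJ)/def2-SVP.

The exo path reaches its saddle point with lengths of 2.07 Å for C5-C6 and 1.94 Å for C9-O4 at the exo transition state. The two forming bonds have made 47% of their change in bond order on average, alongside a synchronicity of 0.95 at the exo transition state.

The endo path comes to its saddle point with lengths of 2.01 Å for C5-C6 and 2.00 Å for C9-O4 at the endo transition state. The two forming bonds have made 46% of their change in bond order on average, alongside a synchronicity of 0.89 at the endo transition state. The transition state is central in both paths.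

What separates the two barriers in the calculation? The barrier in electronic energy above the separated molecules at ωB97M-V/def2-TZVP//B3LYP-D3(BJ)/def2-SVP in the gas phase of the exo path lies 2.9 kcal/mol above that of the endo path. On this count, the endo path is favoured over the exo path, of the paths computed.

And the products at the end of each path? The reaction energy in electronic energy between the separate, relaxed molecules of the two sides at ωB97M-V/def2-TZVP//B3LYP-D3(BJ)/def2-SVP in the gas phase on the endo path, -21.9 kcal/mol, and that on the exo path, -21.9 kcal/mol, are about the same. The calculation also holds a second pair of barriers, and there the barrier in electronic energy above the separated molecules at B3LYP-D3(BJ)/def2-SVP in the gas phase on the exo path, 20.4 kcal/mol, is higher than that on the endo path, 17.5 kcal/mol.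

What differs at the saddle points themselves? On overall progress, the mean share of their change in bond order that the two forming bonds have made at the endo transition state, 46%, and that at the exo transition state, 47%, are about the same. On the balance between the two forming bonds, the synchronicity at the endo transition state, 0.89, is smaller than that at the exo transition state, 0.95.

Each forming bond can also be read on its own. For the new carbon-carbon bond, C5-C6 at the exo transition state, 2.07 Å, is longer than that bond at the endo transition state, 2.01 Å. For the new carbon-oxygen bond, C9-O4 at the endo transition state, 2.00 Å, is longer than that bond at the exo transition state, 1.94 Å.

Does the C9-O4 distance at the transition state go along with the barrier here?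

In this pair the lower barrier in electronic energy above the separated molecules at ωB97M-V/def2-TZVP//B3LYP-D3(BJ)/def2-SVP in the gas phase goes with the longer C9-O4 distance at the transition state.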